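Note to self, groups around the reacting atoms. In `C[C:2]1([OH:8])[CH2:5]C1O`, a three-membered carbon ring, C2 bears a methyl group and the hydroxyl group O8-H8, and C5 is the ring methylene; the third ring carbon, bonded to both, bears a second hydroxyl group. In formamide, `N[CH:6]=[O:9]`, C6 bears an amino group and one hydrogen and is doubly bonded to O9. The step as drawn: `C[C:2]1([OH:8])C(O)[CH2:5]1.N[CH:6]=[O:9]>>C[C:2](C(O)[CH2:5][CH:6](N)[OH:9])=[O:8]`. Sorted by what happens to the bonds, this step stands with steps that start from two molecules, from a public data set, recomputed at one level, in which likewise a carbon-carbon bond forms, a hydrogen-oxygen bond forms, a carbon-carbon bond breaks, a hydrogen-oxygen bond breaks, a carbon-oxygen single bond becomes a double bond and a carbon-oxygen double bond becomes a single bond. The class takes in which changing bonds share an atom and leaves out all else in a structure; in size the members go up to 10 non-hydrogen atoms.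

Now the bonds, by label. C5-C2 breaks, and that is a ring bond, so the three-membered ring opens between the methyl-bearing carbon and the methylene. C6-C5 forms, joining the ring methylene to the formamide carbon. O8-H8 breaks and O9-H8 forms: the hydrogen of the hydroxyl group on C2 ends up on the formamide oxygen. C2-O8 rises to a double bond, and C6-O9 drops to a single bond. At the saddle point the reacting atoms C2, O8, H8, O9, C6 and C5 form a ring of six atoms. Both molecules end up in one open chain, `C[C:2](=[O:8])C(O)[CH2:5][CH:6](N)[OH:9]`: C2 is a ketone carbon bearing the methyl group, and C6 bears the amino group and the new hydroxyl group O9-H8.

Both barriers count from the separated molecules, at B3LYP-D3(BJ)/def2-SVP, with geometries and harmonic frequencies of that level, as ideal gases at 298.15 K and 1 atm each; in this class two molecules meet at the saddle point. A free energy of activation holds more than the electronic barrier: the changes in zero-point energy and thermal enthalpy, and the entropy change times minus the temperature. This step has an electronic barrier of 25.2 kcal/mol; in free energy it stands at 37.7 kcal/mol: a correction of +12.5 kcal/mol. At the saddle point the two partners travel and tumble as one body; the free motion that is lost shows in the entropy term, +13.5 kcal/mol by itself. 109 steps counted for the class: a median correction of +10.8 kcal/mol, four in five between +9.4 kcal/mol and +12.7 kcal/mol; this step's correction lies inside that range. The rule to carry over: electronic barrier plus 10.8 kcal/mol gives the barrier in free energy, within 1.9 kcal/mol for at least four in five counted steps. Checked on this step itself: 36.0 kcal/mol from the rule, 37.7 kcal/mol from the calculation, a distance of 1.7 kcal/mol, inside the margin. This step's electronic barrier is better taken from ωB97M-V/def2-TZVP, which on the same geometries gives 32.3 kcal/mol.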